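What can be read off the drawing before any number is asked for? The reactant `C[C:4](/C=[CH:5]\[NH:3][NH2:2])=[N:9]/N` is a short chain. C4 bears a methyl group and is doubly bonded to N9, which carries an amino group. C5 is a vinylic carbon, one carbon away from C4, and it bears the hydrazino group through N3. N2 is the outer nitrogen of that group, and H2 sits on it. The products are `C[C:4]1([NH:9]N)C=[CH:5]1` and `[H]/[N:2]=[N:3]\[H]`. Four bonds are redrawn. C4-C5 forms and closes a ring of three carbons. N9-H2 forms. N3-C5 breaks. N2-H2 breaks. The reacting atoms make up a ring of six at the transition state.

What would one expect from this alone? The forecaster reasoned that a three-membered ring with a double bond is costly to build. It reasoned that the chain ends would already have to be drawn close at the transition state, so the transition state should be late and the barrier should be large. The forecaster pictured N9 as a ready acceptor for H2, and it expected N9-H2 to change before N3-C5. The forecaster thought that the ring bond would close only once the two-nitrogen fragment had gone, so that the path would run in two stages.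

A sceptic needs the conventions settled before looking at any value. For the energies, barriers are counted from the minimum at the reactant end of the path; unless something else is named they are given in electronic energy, in the gas phase, at B3LYP-D3(BJ)/def2-SVP. For the bonds, bond orders are Wiberg bond orders in the IAO basis.

Where do the four bonds stand at the start of the stretch, and what has already been paid there? The calculation gives a plain answer: 1% into the stretch of the path in which the bonds change, the electronic energy at B3LYP-D3(BJ)/def2-SVP in the gas phase stands at 39.6 kcal/mol above the minimum at the reactant end of the path; C4-C5 is 2.29 Å long (bond order 0.02), N9-H2 is 1.90 Å long (0.05), N3-C5 is 1.62 Å long (1.01), N2-H2 is 1.02 Å long (0.87).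

How high is the top? The calculation gives a 97.3 kcal/mol barrier in electronic energy above the minimum at the reactant end of the path at B3LYP-D3(BJ)/def2-SVP in the gas phase. A second functional on the same geometries gives a 101.5 kcal/mol barrier in electronic energy above the minimum at the reactant end of the path at ωB97M-V/def2-TZVP//B3LYP-D3(BJ)/def2-SVP in the gas phase. On the height, the blind forecast of 45.0 kcal/mol for the barrier in electronic energy above the minimum at the reactant end of the path at B3LYP-D3(BJ)/def2-SVP in the gas phase came out 52.3 kcal/mol too low.

Where on the stretch is that top? According to the calculation, the transition state lies at 53% of the stretch of the path in which the bonds change. On its position, the blind forecast that the transition state would be late holds: judged by how far the bond changes have come, the transition state is late.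

Past the top, the thing to look at is the distance between the two carbons that are to close the ring, set beside the state of the hydrogen and of the departing nitrogen. In the calculation, 76% into the stretch of the path in which the bonds change, the electronic energy at B3LYP-D3(BJ)/def2-SVP in the gas phase stands at 94.0 kcal/mol above the minimum at the reactant end of the path; C4-C5 is 1.95 Å long (bond order 0.48), N9-H2 is 1.04 Å long (0.81), N3-C5 is 2.45 Å long (0.17), N2-H2 is 1.90 Å long (0.09).

Do the bonds change as one, or in sequence? For the ring bond and the hydrogen's new bond the calculation is definite: along the path C4-C5 lags behind N9-H2. For the ring bond and the carbon-nitrogen bond, along the path N3-C5 changes before C4-C5. The hydrogen's two bonds are the next pair to ask about: along the path N2-H2 and N9-H2 change together.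

On the sequence of the hydrogen transfer and the carbon-nitrogen cleavage, the blind forecast that N9-H2 would change before N3-C5 along the path stays open: the calculation does not settle it.

Does the delayed ring bond split the path into separate parts? On the shape of the path, the forecast that the path would run in two stages does not hold: the path runs in one stage.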